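Given the step `c1ccc([C:1]#[N+:8][N-:2][C:5](C2CC2)=[CH2:4])cc1>>c1ccc([C:1]2=[N:8][N:2]=[C:5](C3CC3)[CH2:4]2)cc1`, how far apart do two kinds of calculation put its barrier, and what do I allow for on a next step of this class?

Start with the bonds. C1-C4 has to be made, between the carbon that carries the phenyl group and the methylene end of the chain. Nothing has to be broken outright. C1-N8 drops to a double bond and C5-C4 drops to a single bond, while N2-C5 rises to a double bond.

As drawn, from left to right, this step is a 1,5-electrocyclisation of an N-vinyl nitrile imine.

Now read the reactant along its chain of five atoms: C1, N8, N2, C5, C4. C1 bears the phenyl ring and is triply bonded to N8. N8 carries a formal positive charge, and N2, its singly bonded neighbour, carries a formal negative charge. N2 is bonded to C5, and C5 bears a cyclopropyl group and a double bond to C4, the methylene end with its two hydrogens. C1 and C4, the two ends of that chain, are the atoms that join. N2-N8 is drawn as a single bond on both sides of the arrow.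

The product is a neutral molecule with a new five-membered ring that holds two neighbouring nitrogens and two carbon-nitrogen double bonds. The new C1-C4 bond closes it. C1 now bears the phenyl group, a double bond to N8 and the single bond to C4. C4 is a ring methylene between C1 and C5, and C5 bears the cyclopropyl group and a double bond to N2. The formal charges on N8 and N2 are gone.

Electronic energies in the gas phase, barriers from the reactant at its lowest located minimum; both levels on geometries from B3LYP-D3(BJ)/def2-SVP. This step's barrier is 16.5 kcal/mol at B3LYP-D3(BJ)/def2-SVP and 13.1 kcal/mol at ωB97M-V/def2-TZVP: it moves by -3.4 kcal/mol. Its class, 52 steps computed alike, has a median of -3.2 kcal/mol for that change, with eight of ten from -4.3 kcal/mol to -2.9 kcal/mol: this step lies inside that span. The barrier at B3LYP-D3(BJ)/def2-SVP with the class's median added came within 1.1 kcal/mol of the barrier at ωB97M-V/def2-TZVP in eight of ten or more of these steps: allow for as much on a next step of the class. For this step the sum is 13.3 kcal/mol and the barrier at ωB97M-V/def2-TZVP 13.1 kcal/mol: 0.2 kcal/mol apart, within the allowance; taken as it is, the barrier at B3LYP-D3(BJ)/def2-SVP misses that at ωB97M-V/def2-TZVP by 3.4 kcal/mol; this step is itself among the 52 steps counted.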